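What could the forecaster see, and what not? It saw the two drawn structures, `[H]/N=C\[C:7]1([NH:4]N)[NH:9][CH:6]1N` and `[H]/N=C\[C:7](=[N:9]\[H])[CH:6](N)[NH:4]N`, the list of bonds that change, and the method that was to be used. It saw no energy, no length and no bond order.

The drawings themselves say this. C7, N9 and C6 make a three-membered ring in the starting structure. C7 also carries the hydrazinyl nitrogen N4, and C6 carries an amino group. In the product the ring is gone. C6-N9 breaks, N4-C7 breaks, C6-N4 forms, and C7-N9 rises to a double bond. The hydrazinyl group has thus moved from one ring carbon to its neighbour.

How did the forecaster go on from there? The forecaster pictured N4 bridging C6 and C7 while the ring bond opens. It reasoned that positive character at C6 would be steadied by the amino group on that carbon. Negative character on N9 was expected to be relieved as the double bond to C7 forms. With three bonds forming or breaking, the barrier should in the forecaster's view stay appreciable despite these helps. The forecaster judged the transition state to be central. It expected the bond from N4 to C7 to be stretched to a moderate degree, and it expected the new bond from N4 to C6 to be still long.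

What has to be known first? The geometry of the saddle point, where the reacting atoms form a ring of four atoms. Begin with the bond that is being made. In the optimised structure one finds C6-N4 at 2.09 Å at the transition state, against C6-N4 at 1.47 Å at the product end of the path. The blind forecast of 2.05 Å for C6-N4 at the transition state came out 0.04 Å too short, which counts as a hit.

Next, how far has N4 let go of C7? The starting structure has N4-C7 at 1.44 Å at the reactant end of the path, and the saddle point has N4-C7 at 1.62 Å at the transition state. On this distance, the forecast of 1.85 Å for N4-C7 came out 0.23 Å too long.

And the ring bond? It goes from C6-N9 at 1.47 Å at the reactant end of the path to C6-N9 at 2.43 Å at the transition state.

Lengths are one measure; what do the bond orders say? A word on terms: by bond order is meant the Wiberg bond order in the IAO basis, by charge the IAO charge. The computed values are C6-N4 with a bond order of 0.31 at the transition state, C6-N9 with a bond order of 0.13 and N4-C7 with a bond order of 0.67. Put as progress, C6-N9 has made 90% of its change in bond order, while C6-N4 has made 32% of its change in bond order and N4-C7 has made 34% of its change in bond order. As for the sequence, along the path C6-N4 lags behind C6-N9, and along the path C6-N9 changes before N4-C7. Does the path pause anywhere? In the calculation the path has a single stage.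

Where on the way from reactant to product does the saddle point then stand? The measure for that question is the mean: on average the three forming and breaking bonds stand at 52% of their change in bond order at the transition state. The blind forecast that the transition state would be central holds: this is a central transition state.

What remains is the height of the climb, and for that a convention is needed: energies are given in electronic energy at B3LYP-D3(BJ)/def2-SVP in the gas phase, unless something else is named, and a barrier is counted from the minimum at the reactant end of the path. The two ends of the path are separated by a -8.9 kcal/mol reaction energy in electronic energy between the minima at the two ends of the path at B3LYP-D3(BJ)/def2-SVP in the gas phase. Between them the calculation finds a 48.3 kcal/mol barrier in electronic energy above the minimum at the reactant end of the path at B3LYP-D3(BJ)/def2-SVP in the gas phase. Concerning that height, the blind forecast of 32.0 kcal/mol for the barrier in electronic energy above the minimum at the reactant end of the path at B3LYP-D3(BJ)/def2-SVP in the gas phase came out 16.3 kcal/mol too low.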